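The structure under examination is `c1ccc2c(c1OCC(O)=O)CC[C@@H](C2)Cn1n[c:1]([c:11](-[c:6]2[c:4]([F:10])c(cc[cH:7]2)OC)[cH:3]c1=O)-[c:8]1cccc[cH:2]1`. Read it from the acid end. A carboxylic acid carbon is bonded to a methylene group, which leads through an ether oxygen onto a benzene ring fused to a saturated carbocycle. A stereocentre in that saturated ring carries a methylene link to a ring nitrogen of the pyridazinone, a ring with adjacent nitrogens and a carbonyl group. Across this ring lies C11, and C11-C6 ties it to a benzene ring with a methoxy group; that single bond is the moving part. No bond forms or breaks: this is a biaryl-type turn through the plane. Next to the axis, C1 bears an aryl ring, C3 bears a hydrogen, C4 bears a fluorine and C7 bears a hydrogen. A neural network potential named OrbMol v2 provided energies and coordinates.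

The forecaster began from the flat form in question, in which the two largest neighbours of the axis sat on opposite sides, with the fluorine facing H3 and H7 on C7 pressing against the phenyl-bearing C1, and judged this the easier of the two flat passages because fluorine never met the phenyl group. It rated the contact between fluorine and H3 as mildly repulsive, reasoning that H3, lying next to the carbonyl, was somewhat acidic and might even attract the fluorine a little, though the short distance still carried a cost. The main penalty, in its view, was H7 running into the ipso carbon C8 and the phenyl ring. That phenyl could swing towards perpendicular and present its face, which relieved much of the clash, although the ring angles still had to splay. The forecaster allowed the flat form some gain in conjugation between the electron-rich benzene ring and the electron-poor pyridazinone, but weighed this as minor beside the loss of the stacking-like contact that the twisted aryl enjoyed with the neighbouring phenyl in the minimum. It therefore settled on a moderate barrier, above that of a simple ortho-fluoro biaryl and in line with a crowded terphenyl-type biaryl. For the start it pictured a clear twist, with the ortho phenyl pushing the rings apart and favouring offset face-to-face contact.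

Now the calculation. The potential aims to copy ωB97M-V with def2-TZVPD. Along the path the geometry runs as follows. At the top of the barrier C1 faces C7 and C3 faces C4. The angle between the two ring planes is about 55° in the starting form, 0° at the top of the barrier and about 60° in the final form. At the top of the barrier the torsion angle C1-C11-C6-C4 comes to 180°. Where C1 passes C7, C8···H7 closes to 2.17 Å at the top of the barrier. Where C3 passes C4, H3···F10 closes to 1.96 Å at the top of the barrier. At the top of the barrier C11-C6 reads 1.50 Å; it is 1.49 Å in the starting form and 1.49 Å in the final form. The group joined through C1-C8 turns as well. How much energy does the passage cost? Barriers count from the starting form, in gas-phase electronic energy. The path climbs over a 10.1 kcal/mol barrier. The barrier belongs to one starting conformer. The end lies at 0.0 kcal/mol against the start, which counts as level. Turn now to the verdicts. The guess for the barrier, 8.0 kcal/mol, lay 2.1 kcal/mol too low. On the twist at the start the forecaster named 54°, which is about 1° too narrow. Only this passage was computed, not the one that brings C1 past C4.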